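`O=[C:6]1[O:3][CH2:5][CH:7]=[CH:2][C@H:4]1c1ccco1>>O=[C:6]=[O:3].c1coc(/[CH:4]=[CH:2]/[CH:7]=[CH2:5])c1`

`O=[C:6]1[O:3][CH2:5][CH:7]=[CH:2][C@@H:4]1Cc1ccccc1>>O=[C:6]=[O:3].c1ccc(C/[CH:4]=[CH:2]/[CH:7]=[CH2:5])cc1`

Each of the two reactions drawn here, read from left to right, is a retro-hetero-Diels-Alder loss of carbon dioxide from a 3,6-dihydro-2-pyranone to a diene.

One change separates the two reactants: the group on C4. The 2-furyl member carries a furan ring there, bonded to C4 through the ring carbon next to the furan oxygen; the benzyl member carries a methylene carbon on C4, and that methylene bears a phenyl ring. Everything else in the two drawings is the same. Each reactant is a six-membered cyclic ester with the ring atoms in the order C6, O3, C5, C7, C2, C4. C6 is the carbonyl carbon, C5 is a ring methylene, and C7 and C2 share the ring double bond. Two bonds break, C4-C6 and C5-O3, in both members. C4 is an end of the breaking C4-C6 bond, so the varied group stands directly on a reacting atom. C4-C2 rises to a double bond, C7-C5 rises to a double bond, O3-C6 rises to a double bond, and C2-C7 drops to a single bond. The products are carbon dioxide, built from C6, O3 and the carbonyl oxygen, and an open-chain diene running C4, C2, C7, C5. C5 is its terminal methylene, and the group stays on C4 at the other end.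

Each structure is optimised at B3LYP-D3(BJ)/def2-SVP, and the harmonic frequencies are computed on it at the same level; both members' barriers are counted from the reactant at its lowest located minimum; which barrier is the lower is said only for gaps over 1.0 kcal/mol; the numbers compared are barriers at B3LYP-D3(BJ)/def2-SVP in the gas phase; 298.15 K and 1 atm, ideal gas, are the conditions of the free energies.

The 2-furyl member's barrier stands at 36.4 kcal/mol and the benzyl member's at 39.0 kcal/mol in electronic energy; between the two lies a gap of 2.6 kcal/mol, the 2-furyl member being the lower.

In free energy the calculation gives 33.9 kcal/mol for the 2-furyl member and 36.6 kcal/mol for the benzyl member: the two lie 2.7 kcal/mol apart, and the 2-furyl member has the lower barrier.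

The change from electronic energy to free energy moves the 2-furyl member's barrier by -2.5 kcal/mol and the benzyl member's by -2.4 kcal/mol; the gap, the benzyl member's barrier less the 2-furyl member's, goes from +2.6 kcal/mol to +2.7 kcal/mol: a move of 0.1 kcal/mol.

Taking the counted pairs of the class together, 387 pairs of 306 reactions, a gap moves by 0.5 kcal/mol in the median where a barrier moves by 2.1 kcal/mol (sizes alone), and by 1.1 kcal/mol or less in eight pairs of ten; 267 of the pairs have a gap that is called in electronic energy: in free energy the order is kept in 242 of these, turned round in 1 and too close to call in 24; this pair is among those counted.

Turning to a further pair of the class, what the gap is in electronic energy serves as the estimate in free energy, and 1.1 kcal/mol is what eight of ten keep within; the barriers themselves move at least twice as far: 2.1 kcal/mol in the median against 0.5 kcal/mol; what is counted is how the change of the kind of energy carries through a pair, not the error of the harmonic treatment.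

The gap of this pair moves by 0.1 kcal/mol, which lies within the 1.1 kcal/mol of eight in ten; and the order stands: the lower barrier is the 2-furyl member's in electronic energy and in free energy.

How often such an estimate holds was counted on some computed cases of the class; for further cases it may hold less often.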